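How high is the barrier of the step `OC[c:9]1nc[cH:1][n:2][n:5]1.FC(F)(F)c1ccc([C:8]#[CH:7])cc1>>OC[c:9]1nc[cH:1][c:8](-c2ccc(C(F)(F)F)cc2)[cH:7]1.[N:2]#[N:5]`, and what does each level of theory give for it on one set of geometries?

Two new bonds are needed: C9-C7 forms and C1-C8 forms. Two bonds are lost: C9-N5 breaks and N2-C1 breaks. The atoms N2 and N5 leave the six-membered ring of three nitrogens as dinitrogen. C9 carries the hydroxymethyl group, C8 carries the aryl ring with its trifluoromethyl group, and C7 carries a hydrogen. In the new six-membered ring, C7 stands between C9 and C8, and C8 is joined to C1.

As drawn, from left to right, this step is a Diels-Alder reaction of a triazine or pyridazine with an alkyne in which dinitrogen leaves in the same kinetic step. From the saddle point the path followed at this level leads down to the aromatic ring and dinitrogen; at the bicyclic adduct's geometry, far below the saddle point, it crosses a nearly flat shelf, falling only a little, without stopping at a minimum: on this path cycloaddition and loss of dinitrogen are one step.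

The saddle point and the minima on both sides were optimised at B3LYP-D3(BJ)/def2-SVP; every other level in this answer is a single point on those geometries. How high is the saddle point, and what does each level give for it on those geometries? Unless something else is named, an energy here is an electronic energy at B3LYP-D3(BJ)/def2-SVP in the gas phase and a barrier is counted from the separated molecules. The climb on the geometries' own level comes out as a barrier of 17.6 kcal/mol at B3LYP-D3(BJ)/def2-SVP in the gas phase, in electronic energy, above the separated molecules. With the second basis set on those geometries, the result is a barrier of 21.3 kcal/mol at B3LYP-D3(BJ)/def2-TZVP//B3LYP-D3(BJ)/def2-SVP in the gas phase, in electronic energy, above the separated molecules. Under the next functional, on the first basis set, the answer is a barrier of 14.3 kcal/mol at PBE0-D3(BJ)/def2-SVP//B3LYP-D3(BJ)/def2-SVP in the gas phase, in electronic energy, above the separated molecules. That functional on the second basis set yields a barrier of 17.4 kcal/mol at PBE0-D3(BJ)/def2-TZVP//B3LYP-D3(BJ)/def2-SVP in the gas phase, in electronic energy, above the separated molecules. The final level on those geometries returns a barrier of 22.5 kcal/mol at ωB97X-D/6-311+G(d,p)//B3LYP-D3(BJ)/def2-SVP in the gas phase, in electronic energy, above the separated molecules.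

What energy separates the two sides of the step? The optimised molecules give a reaction energy of -98.0 kcal/mol at B3LYP-D3(BJ)/def2-SVP in the gas phase, in electronic energy, between the separate, relaxed molecules of the two sides. Then comes a reaction energy of -97.5 kcal/mol at B3LYP-D3(BJ)/def2-TZVP//B3LYP-D3(BJ)/def2-SVP in the gas phase, in electronic energy, between the separate, relaxed molecules of the two sides. Next stands a reaction energy of -99.7 kcal/mol at PBE0-D3(BJ)/def2-SVP//B3LYP-D3(BJ)/def2-SVP in the gas phase, in electronic energy, between the separate, relaxed molecules of the two sides, and after it the calculation has a reaction energy of -98.7 kcal/mol at PBE0-D3(BJ)/def2-TZVP//B3LYP-D3(BJ)/def2-SVP in the gas phase, in electronic energy, between the separate, relaxed molecules of the two sides. The series closes with a reaction energy of -100.0 kcal/mol at ωB97X-D/6-311+G(d,p)//B3LYP-D3(BJ)/def2-SVP in the gas phase, in electronic energy, between the separate, relaxed molecules of the two sides.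

How large is each shift of the barrier against the geometries' own level? Taking the levels in the same order, set against B3LYP-D3(BJ)/def2-SVP, B3LYP-D3(BJ)/def2-TZVP//B3LYP-D3(BJ)/def2-SVP raises the barrier, counted from the separated molecules, by 3.7 kcal/mol; both barriers are in electronic energy in the gas phase. For the next level, set against B3LYP-D3(BJ)/def2-SVP, PBE0-D3(BJ)/def2-SVP//B3LYP-D3(BJ)/def2-SVP lowers the barrier, counted from the separated molecules, by 3.3 kcal/mol; both barriers are in electronic energy in the gas phase. With the second basis set on that functional, set against B3LYP-D3(BJ)/def2-SVP, PBE0-D3(BJ)/def2-TZVP//B3LYP-D3(BJ)/def2-SVP moves the barrier, counted from the separated molecules, by 0.2 kcal/mol: the two values count as about the same; both barriers are in electronic energy in the gas phase. Finally, set against B3LYP-D3(BJ)/def2-SVP, ωB97X-D/6-311+G(d,p)//B3LYP-D3(BJ)/def2-SVP raises the barrier, counted from the separated molecules, by 4.9 kcal/mol; both barriers are in electronic energy in the gas phase.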